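Student: For the reaction in front of us, how far along its path does the saddle point lie, and does it stand where the others of its class stand?

Tutor: Begin with what the drawing carries at its reacting atoms, and keep the labels in view: `C[C@@:7]1(c2ccc(C#N)cc2)[CH2:3][C:4](=O)[O:6]1>>C[C:7](c1ccc(C#N)cc1)=[CH2:3].O=[C:4]=[O:6]`. The carbon C7 bears a methyl group and a phenyl ring, and that ring has a cyano group para to C7. C7 is also bonded to O6 and to C3, which gives it four bonds to heavy atoms and leaves it with no hydrogen. With four different groups on it, C7 is a stereocentre as drawn. C3 is a methylene carbon with two hydrogens, and it stands next to both C7 and C4. C4 is a carbonyl carbon: it holds a doubly bonded oxygen outside the ring, and its other two bonds run to C3 and O6. O6 is the ring oxygen, bonded to C4 and C7.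

The step drawn here, read from left to right, is a loss of carbon dioxide from a beta-lactone ([2+2] cycloreversion to an alkene).

Now go round the reactant one bond at a time. Its ring has four atoms: from C7 to C3, from C3 to C4, from C4 to O6, and from O6 back to C7. Every bond that changes lies in this ring. C3-C4 breaks, and C7-O6 breaks. These two ring bonds stand opposite each other and share no atom. The ring's other two bonds remain, each between the same two atoms as in the reactant. C3-C7 rises to a double bond. That double bond belongs to the product that keeps the phenyl ring, where C7 still carries its methyl group and C3 is now a methylene end. O6-C4 rises to a double bond. C4 already holds the carbonyl oxygen, so C4 ends with two doubly bonded oxygens and leaves as a small molecule of its own. The methyl group, the phenyl ring and the cyano group all stay as drawn, and the two hydrogens stay on C3. Two questions remain about the two breaking bonds: how far they have come at the saddle point, and where that stands among steps of the same class.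

Energies are electronic, at B3LYP-D3(BJ)/def2-SVP in the gas phase, counted from the minimum at the reactant end of the path; how far a bond has come means the share made of its change in Wiberg bond order between the path's two ends. 33.2 kcal/mol is the barrier, -14.6 kcal/mol the reaction energy. At the saddle point C3-C4 measures 1.73 Å (bond order 0.62) and C7-O6 measures 2.22 Å (bond order 0.16). At the saddle point the two breaking bonds have come 58% of their way on the mean; its class, 142 steps computed alike, has a median of 59%, with eight of ten from 57% to 60%: this step lies at the lower edge of that span, within a point of its end. Cut in two at their median reaction energy, -14.7 kcal/mol, these steps stand so: the more downhill half has its saddle points at a median of 59%, the other half at 59%: within a point of each other: in this class the two halves do not part; this step is of the less downhill half. Three classes computed alike, in the order of their median reaction energies, each with that median and with the median of how far the bonds have come at its saddle points: 45 steps of the kind an addition of a singlet carbene to an alkyne (a cyclopropene forms): -66.8 kcal/mol, 26%; this step's own class, 142 steps: -14.7 kcal/mol, 59%; 34 steps of the kind a Nazarov cyclisation: -2.8 kcal/mol, 45%. In 0 of every 100 steps of this step's class the bond that stands in C3-C4's place is further along at the saddle point than the one in C7-O6's, in 98 the other way round; in 2 the two are level or no call can be made; in this step C7-O6 is the further along. Eight of ten or more of the steps of this step's class keep within 2 points of its median; allow for as much on a next step of the class.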